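A reader of this case starts where the forecaster started, with the drawn structures and the bonds that change, and with no number from the calculation. The reaction as drawn is `C[C:3]([CH:2]=[CH2:6])=[CH2:9].Fc1cccc(C[CH:7]=[O:5])c1>>C[C:3]1=[CH:2][CH2:6][C@H:7](Cc2cccc(F)c2)[O:5][CH2:9]1`. The step drawn here, read from left to right, is a hetero-Diels-Alder reaction of a diene with a heterodienophile. Partner A is `[CH2:6]=[CH:2][C:3](=[CH2:9])C`, which bears C2, C3, C6 and C9, and partner B is `[O:5]=[CH:7]Cc1cccc(F)c1`, which bears O5 and C7. The drawing fixes the connectivity: C6-C7 and C9-O5 are the two bonds that form, C6 and C9 are the ends of the diene, the methyl group stands on C3, and C7 carries a methylene link to the fluorinated benzene ring. The product ring has six atoms, with O5 between C7 and C9. The drawing leaves open how high the barrier lies, how long the two new bonds are at the transition state, and where along the path that transition state stands.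

The forecaster reasoned that a strongly polarized carbonyl group would keep the two new bonds from forming in step. It reasoned that the electrophilic carbon C7 should couple readily with its diene carbon, and that the oxygen lone pairs would engage the other terminus only later. From this the forecaster concluded that C6-C7 would be well formed at the transition state, while C9-O5 would stay considerably longer. The forecaster judged that the methyl group on C3 would give only modest help with C7 going to the remote terminus C6. It expected the barrier to stay close to that of an unsubstituted diene with an aldehyde lacking acid activation. The forecaster expected a central transition state overall, since one bond would be well formed and the other would be only beginning.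

From here on the account is the calculation's. The setting, unless another is named: electronic energy, ωB97M-V/def2-TZVP//B3LYP-D3(BJ)/def2-SVP, the gas phase, with a barrier measured from the separated molecules. Along the path the bonds change in one stage, with a single imaginary frequency of 539i cm-1 at the saddle point. On the frontier orbitals of the two partners, the gap from the HOMO of partner B to the LUMO of partner A at B3LYP-D3(BJ)/def2-SVP, 6.2 eV, is larger than the gap from the HOMO of partner A to the LUMO of partner B at B3LYP-D3(BJ)/def2-SVP, 5.2 eV.

What does the climb consist of? The 27.8 kcal/mol of electronic energy to distort partner A, the 15.3 kcal/mol of electronic energy to distort partner B and the electronic interaction energy of -26.4 kcal/mol between them add up to the barrier of 16.7 kcal/mol in electronic energy above the separated molecules at B3LYP-D3(BJ)/def2-SVP in the gas phase. In the setting named above, the calculation then puts the climb at a 24.6 kcal/mol barrier at ωB97M-V/def2-TZVP//B3LYP-D3(BJ)/def2-SVP in the gas phase, in electronic energy, above the separated molecules. The blind forecast of 27.0 kcal/mol for the barrier in electronic energy above the separated molecules at ωB97M-V/def2-TZVP//B3LYP-D3(BJ)/def2-SVP in the gas phase lies 2.4 kcal/mol over the calculated value. For the step as a whole, the two sides stand apart by a -29.1 kcal/mol reaction energy at ωB97M-V/def2-TZVP//B3LYP-D3(BJ)/def2-SVP in the gas phase, in electronic energy, between the separate, relaxed molecules of the two sides.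

Now the geometry. The reacting atoms form a ring of six atoms, and the transition state is endo. The optimised structure has C6-C7 at 2.03 Å at the transition state, against C6-C7 at 1.54 Å at the product end of the path. The blind forecast of 2.05 Å for C6-C7 at the transition state is 0.02 Å longer than the calculated value and counts as a hit. On the oxygen side the saddle point has C9-O5 at 2.08 Å, against C9-O5 at 1.42 Å at the product end of the path. The blind forecast of 2.40 Å for C9-O5 at the transition state is 0.32 Å longer than the calculated value.

How far along the path do the bonds stand at the saddle point? Charges are IAO charges and bond orders are Wiberg bond orders in the IAO basis, at B3LYP-D3(BJ)/def2-SVP. The diene frame of partner A shows a bond order of 1.38 for C2-C3 at the transition state, a bond order of 1.41 for C6-C2 and a bond order of 1.47 for C3-C9. The carbonyl unit of partner B has a bond order of 1.45 for C7-O5. The two new bonds carry a bond order of 0.48 for C6-C7 and a bond order of 0.33 for C9-O5. C6-C7 has covered 48% of the way to its product bond order, and C9-O5 has covered 34% of the way to its product bond order. The two forming bonds have made 41% of their change in bond order on average. The motion across the saddle point divides as well: C6-C7 makes up 66% of the stretching of the two forming bonds in the imaginary mode, and C9-O5 makes up 34% of the stretching of the two forming bonds in the imaginary mode. The blind forecast that the transition state would be central holds: the saddle point is central.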